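Question: which bonds change in the step `O=[C:2]1[CH:9]=[CH:8][C@@H:1]1C1CCC1>>O=[C:2]=[CH:9]/[CH:8]=[CH:1]\C1CCC1`, where does its transition state lie, and how much energy does it take?

Answer: C2 carries the carbonyl oxygen and sits next to C1, which carries the cyclobutyl group and one hydrogen and is a stereocentre. C9 and C8 each carry one hydrogen and are joined by the double bond of the ring, with C9 bonded to C2 and C8 bonded to C1. The drawing breaks C2-C1, and no pair of unbonded atoms becomes joined. C2-C9 rises to a double bond, C8-C1 rises to a double bond, and C9-C8 drops to a single bond, so that C2 ends up doubly bonded to both oxygen and C9. As drawn, from left to right, this step is an electrocyclic ring opening of a cyclobutenone to a vinylketene.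

Two things stay open: how far has C2-C1 stretched at the top of the path, and have C2-C9, C8-C1 and C9-C8 moved with it? The top of the path is a true saddle point, with a single imaginary frequency of 640i cm-1. By bond order is meant the Wiberg bond order in the IAO basis, by charge the IAO charge, at B3LYP-D3(BJ)/def2-SVP. The optimised geometries have C2-C1 measuring 1.57 Å at the reactant end of the path and C2-C1 measuring 2.10 Å at the transition state. In bond order the calculation places C2-C1 with a bond order of 0.42, and C2-C1 stands at 57% of its change in bond order. What of the bonds around it? The same structure carries C2-C9 with a bond order of 1.33, C8-C1 with a bond order of 1.33 and C9-C8 with a bond order of 1.43.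

Does charge shift between the two ends of the breaking bond? The calculation assigns a charge of 0.38 e on C2 at the reactant end of the path and a charge of 0.39 e on C2 at the transition state. At the other end of the bond stand a charge of -0.16 e on C1 at the reactant end of the path and a charge of -0.21 e on C1 at the transition state.

Where between reactant and product does this structure lie? The saddle point is central, and along the path the bonds change in one stage.

How high is the climb, and where does the step end? The level is ωB97X-D/def2-SVP//B3LYP-D3(BJ)/def2-SVP in the gas phase, the energies are given in electronic energy and a barrier is counted from the reactant at its lowest located minimum, unless something else is named. The step has to pass a 33.2 kcal/mol barrier at ωB97X-D/def2-SVP//B3LYP-D3(BJ)/def2-SVP in the gas phase, in electronic energy, above the reactant at its lowest located minimum. It ends with a reaction energy of -0.1 kcal/mol at ωB97X-D/def2-SVP//B3LYP-D3(BJ)/def2-SVP in the gas phase, in electronic energy, between the reactant and the product, each at its lowest located minimum.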